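`C[C:6](=[O:5])[C:7](C1OCCO1)=[C:1]=[O:3].C[C:4]#[CH:10]>>C[c:6]1[o:5][c:4](C)[cH:10][c:1](=[O:3])[c:7]1C1OCCO1`

`C[C:6](=[O:5])[C:7](C1OCCO1)=[C:1]=[O:3].CO[C:4]#[CH:10]>>CO[c:4]1[o:5][c:6](C)[c:7](C2OCCO2)[c:1](=[O:3])[cH:10]1`

Taken from left to right as drawn, the one reaction is a [4+2] cycloaddition of an alpha-oxoketene with an alkyne to a 4H-pyran-4-one and so is the other.

Both members start from the same ketene, `C[C:6](=[O:5])[C:7](C1OCCO1)=[C:1]=[O:3]`. Its C7 carries three things: the ketene carbon C1 with its oxygen O3, the acetyl unit of C6 and O5, and a five-membered ring holding two oxygens. The other molecule on the left-hand side is a terminal alkyne with its hydrogen on C10: `C[C:4]#[CH:10]` in the methyl member and `CO[C:4]#[CH:10]` in the methoxy member. The right-hand side is one molecule in each reaction, `C[c:6]1[o:5][c:4](C)[cH:10][c:1](=[O:3])[c:7]1C1OCCO1` for the methyl member and `CO[c:4]1[o:5][c:6](C)[c:7](C2OCCO2)[c:1](=[O:3])[cH:10]1` for the methoxy member. Each has a six-membered ring made of O5, C4, C10, C1, C7 and C6, with O3 as a carbonyl oxygen on C1.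

Two bonds form in both reactions: O5-C4 and C1-C10. The drawing shows no bond broken outright. O5-C6 drops to a single bond, and so does C7-C1. C6-C7 rises to a double bond. C4-C10 is a triple bond on the left-hand side and a double bond in the ring on the right-hand side.

The one group that is changed stands on C4: a methyl group in the methyl member, and a methoxy group, joined through its oxygen, in the methoxy member. On the left-hand side it sits directly on an alkyne carbon, an atom whose bonds change. On the right-hand side it sits on the same atom, now a ring carbon bonded to O5 and C10.

Only the level changes; the reaction energies stay electronic and in the gas phase; a reaction energy is, for both members, the difference between the separate, relaxed molecules of the two sides, left-hand side subtracted from right-hand side; the same structures, those optimised at B3LYP-D3(BJ)/def2-SVP, are used at both levels; lower means further towards the negative; at 1.0 kcal/mol or less apart, two reaction energies are too close to call.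

At M06-2X/def2-TZVP, -58.0 kcal/mol is computed as the reaction energy of the methyl member, -71.0 kcal/mol as that of the methoxy member: a difference of 13.0 kcal/mol, and the methoxy member lies lower.

At ωB97M-V/def2-TZVP the methyl member shows a reaction energy of -58.3 kcal/mol, the methoxy member one of -71.7 kcal/mol, so that the methoxy member lies 13.4 kcal/mol lower.

The methoxy member's reaction energy less the methyl member's equals the energy of an exchange on paper, in which the methoxy member's reaction runs forwards and the methyl member's backwards.

The methyl member's reaction energy shifts by -0.3 kcal/mol between M06-2X/def2-TZVP and ωB97M-V/def2-TZVP; the methoxy member's shifts by -0.7 kcal/mol; the difference between the two changes by 0.4 kcal/mol, from -13.0 kcal/mol to -13.4 kcal/mol.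

The count for this class covers 333 pairs built from 229 reactions: the median shift of a reaction energy is 0.5 kcal/mol in size, the median change of a difference 0.3 kcal/mol; eight in ten differences change by 0.6 kcal/mol or less; ranking is possible at M06-2X/def2-TZVP for 214 pairs: at ωB97M-V/def2-TZVP the ranking comes out the same in 202, opposite in none, too close to call in 12; this pair was itself counted.

In the case of one more pair from this class, the difference at ωB97M-V/def2-TZVP can be put equal to the one at M06-2X/def2-TZVP, a rule that is off by 0.6 kcal/mol or less eight times out of ten; the ranking is kept in 202 of 214 ranked pairs; for a single reaction energy the median shift is 0.5 kcal/mol, above the difference's 0.3 kcal/mol yet under two times that; agreement between the two settings is counted; the accuracy of either level is a separate matter.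

This pair: a change of 0.4 kcal/mol in the difference, within the 0.6 kcal/mol that covers eight pairs in ten; at M06-2X/def2-TZVP as at ωB97M-V/def2-TZVP, the lower reaction energy belongs to the methoxy member.

How often such an estimate holds was counted on some computed cases of the class; for further cases it may hold less often.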